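`CC(C)(C)[n:7]1[n:3][n:5][c:6](C(F)(F)F)[n:8]1`

What has to be made and broken at N3, N5, C6 and N7 in `CC(C)(C)[n:7]1[n:3][n:5][c:6](C(F)(F)F)[n:8]1>>CC(C)(C)[N-:7][N+:8]#[C:6]C(F)(F)F.[N:3]#[N:5]`?

The step drawn here, read from left to right, is a loss of dinitrogen from a 2-substituted tetrazole to a nitrile imine.

Two bonds have to break, C6-N5 and N7-N3, and no new pair of atoms is joined. The reactant, `CC(C)(C)[n:7]1[n:3][n:5][c:6](C(F)(F)F)[n:8]1`, is a five-membered ring of four nitrogens and one carbon, running N7, N3, N5, C6, N8 and back to N7. N7 carries the tert-butyl group and C6 carries the trifluoromethyl group. Cutting C6-N5 and N7-N3 frees the neighbours N3 and N5 from the ring, and that pair leaves as dinitrogen, `N#N`, drawn with a triple bond between them. The remaining ring atoms, N7, N8 and C6, make up the open chain `CC(C)(C)[N-:7][N+:8]#[C:6]C(F)(F)F`. In that chain C6 is triple-bonded to N8, and N8 is singly bonded to N7. N8 bears the formal positive charge and N7 the formal negative charge. The reactant is drawn with no formal charges.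

Nothing was optimised in a solvent model: the gas-phase geometries are kept, and the energy in such a model is computed on them as they are; the zero of every barrier is the reactant at its lowest located minimum; one level serves throughout, B3LYP-D3(BJ)/def2-SVP, and the energies are electronic. In a conductor-like polarizable continuum model of acetonitrile this step's barrier is 48.3 kcal/mol; in the SMD (solvation model based on density) continuum model of acetonitrile it is 49.4 kcal/mol; that makes a shift of +1.1 kcal/mol. Looking at all 274 counted steps of this class, a median shift of +1.1 kcal/mol is found, and a span of +0.7 kcal/mol to +1.3 kcal/mol for eight of ten; this step, itself counted, lies within that span. When a further step of the class is taken up, the estimate of the barrier in the SMD model of acetonitrile is the value in the conductor-like model of acetonitrile plus 1.1 kcal/mol, the margin being 0.4 kcal/mol, the span's greatest distance from the median; the margin is on the shift alone, not on how true either model is. For the step at hand, 48.3 kcal/mol plus 1.1 kcal/mol gives 49.4 kcal/mol, the very value computed in the SMD model of acetonitrile, to the tenth; without the 1.1 kcal/mol of the rule the gap is 1.1 kcal/mol.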